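Two bonds have to be made and one has to be broken in `CN=[C:9]=[N:4]Cc1ccccc1.C[C:2](=[O:5])[OH:7]>>C/N=[C:9](/[NH:4]Cc1ccccc1)[O:5][C:2](C)=[O:7]`: N4-H7 forms, C9-O5 forms, and O7-H7 breaks. As drawn, from left to right, this step is an addition of a carboxylic acid to a carbodiimide over a ring of six, giving the O-acylisourea. Take the atoms one at a time. H7 starts on O7 of the acid `C[C:2](=[O:5])[OH:7]` and ends on N4, which in `CN=[C:9]=[N:4]Cc1ccccc1` carries the benzyl group and a double bond to C9. O5 starts as the carbonyl oxygen on C2 and ends tied to C9. The drawing asks for further changes: N4-C9 drops to a single bond, O5-C2 drops to a single bond, and C2-O7 rises to a double bond. The other nitrogen, with its methyl group, keeps its double bond to C9. So the two oxygens of the acid swap jobs: the one that held the proton becomes the carbonyl oxygen, and the old carbonyl oxygen becomes the link to C9.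

How high is the pass on the way to this product? And when a chemist asks for "the barrier", which number is meant, given that one saddle point can be quoted in several kinds of energy?

Start with the plainest number. Barriers are counted from the complex of the two partners; unless something else is named they are given in electronic energy, in the gas phase, at ωB97M-V/def2-TZVP//B3LYP-D3(BJ)/def2-SVP. For this saddle point the calculation gives a barrier of 16.9 kcal/mol in electronic energy above the complex of the two partners at ωB97M-V/def2-TZVP//B3LYP-D3(BJ)/def2-SVP in the gas phase.

Next on the ladder comes zero-point energy, and with it the step shows a barrier of 15.0 kcal/mol in electronic energy with zero-point energy above the complex of the two partners at ωB97M-V/def2-TZVP//B3LYP-D3(BJ)/def2-SVP in the gas phase. Going from electronic energy to electronic energy with zero-point energy at B3LYP-D3(BJ)/def2-SVP in the gas phase lowers the barrier, counted from the complex of the two partners, by 1.9 kcal/mol.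

The next rung is enthalpy. The enthalpy of activation is the heat content of the saddle point minus that of the starting complex, which means the electronic energy difference with zero-point energy, thermal motion and the pressure-volume term folded in. In those terms the step has a barrier of 14.4 kcal/mol in enthalpy above the complex of the two partners at ωB97M-V/def2-TZVP//B3LYP-D3(BJ)/def2-SVP in the gas phase. Going from electronic energy to enthalpy at B3LYP-D3(BJ)/def2-SVP in the gas phase lowers the barrier, counted from the complex of the two partners, by 2.5 kcal/mol.

Free energy is the next rung. Taken with harmonic modes, the step has a barrier of 15.3 kcal/mol in free energy (harmonic, 1 atm) above the complex of the two partners at ωB97M-V/def2-TZVP//B3LYP-D3(BJ)/def2-SVP in the gas phase. With the low modes handled after Grimme, the calculation arrives at a barrier of 15.4 kcal/mol in free energy (low modes after Grimme, 1 atm) above the complex of the two partners at ωB97M-V/def2-TZVP//B3LYP-D3(BJ)/def2-SVP in the gas phase. Going from electronic energy to free energy (low modes after Grimme, 1 atm) at B3LYP-D3(BJ)/def2-SVP in the gas phase lowers the barrier, counted from the complex of the two partners, by 1.5 kcal/mol.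

The standard state is the remaining setting. Changing it brings a barrier of 15.3 kcal/mol in free energy (harmonic, 1 M) above the complex of the two partners at ωB97M-V/def2-TZVP//B3LYP-D3(BJ)/def2-SVP in the gas phase for the harmonic treatment, and a barrier of 15.4 kcal/mol in free energy (low modes after Grimme, 1 M) above the complex of the two partners at ωB97M-V/def2-TZVP//B3LYP-D3(BJ)/def2-SVP in the gas phase for the Grimme treatment.

That leaves where the step leads, which is `C/N=[C:9](/[NH:4]Cc1ccccc1)[O:5][C:2](C)=[O:7]`, with the former H7 on N4 and O5 on C9. The path has a reaction energy in electronic energy between the minima at the two ends of the path at B3LYP-D3(BJ)/def2-SVP in the gas phase that comes to -5.5 kcal/mol. It also has a reaction energy in electronic energy between the minima at the two ends of the path at ωB97M-V/def2-TZVP//B3LYP-D3(BJ)/def2-SVP in the gas phase that comes to -7.8 kcal/mol.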